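The six-membered ring in `COc1cccc([C:2]2=[CH:10][CH2:1][CH:5]=[CH:9][CH2:11]2)c1>>COc1cccc(-[c:2]2[cH:10][cH:1][cH:5][cH:9][cH:11]2)c1.[H][H]` carries one substituent, an aryl group on C2, and that aryl ring has a methoxy group meta to the carbon joined to C2. The step drawn here, read from left to right, is a loss of dihydrogen from a cyclohexa-1,4-diene to an arene. The two methylene carbons of the ring are C1 and C11, and they stand opposite each other, three bonds apart along either side of the ring. C1 bears H1 and one unnamed hydrogen. It sits between C10 and C5, each a double-bond carbon bearing one hydrogen. C11 bears H11 and one unnamed hydrogen. Its ring neighbours are C9, a double-bond carbon bearing one hydrogen, and C2, the double-bond carbon that holds the aryl group. So the aryl group stands right next to one methylene carbon and two ring bonds away from the other. The aryl group and its methoxy group keep all their bonds as drawn. Two bonds break, H1-C1 and C11-H11, and one bond forms, H1-H11, which joins the two named hydrogens into the dihydrogen molecule. The ring bonds change in the same step. C10-C2 and C9-C5, the two double bonds of the diene, lose double-bond character. C1-C10, C1-C5, C2-C11 and C11-C9, the four single bonds of the ring, gain double-bond character. The product has a new benzene ring in place of the diene ring: C1 and C11 now bear one hydrogen each, and C2 bears the aryl group, which gives two linked benzene rings. Both barriers count from the reactant at its lowest located minimum, at B3LYP-D3(BJ)/def2-SVP in the gas phase, with geometries and harmonic frequencies of that level; in this class one molecule passes through the saddle point. Added here is the change in zero-point energy, the energy that a molecule's vibrations keep even at absolute zero. In electronic energy 46.2 kcal/mol, with zero-point energy 41.6 kcal/mol: this reaction's correction comes to -4.6 kcal/mol. Over 74 counted reactions of the class: a median of -4.6 kcal/mol, -5.0 kcal/mol to -4.4 kcal/mol for four in five. For a further reaction of the class: its electronic barrier less 4.6 kcal/mol, margin 0.4 kcal/mol: enough in at least four of five counted reactions. 46.2 kcal/mol less 4.6 kcal/mol leaves 41.6 kcal/mol; computed: 41.6 kcal/mol; the gap, 0.0 kcal/mol, lies inside the margin.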